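`Cc1c(cccc1)NC1=[C:3]([C:6]([NH:1][c:4]2ccccc2C)=[O:5])C(CO1)=[O:7]`

Start with what sits next to the moving part. C6 carries the carbonyl oxygen O5 and is bonded to C3, a carbon of a ring that also holds a ketone with oxygen O7, a methylene group and a ring oxygen. On its other side, N1 carries H1 and, through C4, a methylphenyl ring whose methyl stands on the ring carbon beside C4. The ring neighbour of C3 away from the ketone carries another amino group with its own methylphenyl ring. The whole molecule: `Cc1c(cccc1)NC1=[C:3]([C:6]([NH:1][c:4]2ccccc2C)=[O:5])C(CO1)=[O:7]` The moving part is the bond C6-N1. No bond forms or breaks: this is a rotation about the carbon-nitrogen bond of an N-aryl amide. The side of O5 is held by C4 in the form it leaves and by H1 in the form it reaches. Behind geometries and energies stands a neural network potential, OrbMol v2.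

The forecaster began at the amide carbon C6, which sat on the strongly push-pull ring carbon C3, and read the start as a locked, almost flat arrangement, with H1 pointing back at the ring ketone O7 and O5 open to the other aryl amino group. Twisting about C6-N1 had to take away the nitrogen's donation into the carbonyl and break the contact from H1 to O7. The forecaster reasoned that an aryl nitrogen already shared its electrons with its ring, that the methyl beside C4 helped it twist, and that the electron-rich enamine competed in feeding the carbonyl, all of which pulled the barrier under that of an alkyl amide. The lost hydrogen bond then added some energy back. For the end, the forecaster placed H1 beside O5 and pushed the aryl group toward the ketone side, which cost the cis penalty of a secondary anilide, the lost hydrogen bond and repulsion between the aryl group and O7, partly relieved by turning the ring. At the saddle, the forecaster pictured C6-N1 giving up its double-bond character while the nitrogen pyramidalised and the bond stretched.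

Now the calculation, energies first. Gas-phase electronic energy is meant, counted from the starting form. The path crosses a saddle point 21.9 kcal/mol above the start. One initial conformer lies behind the barrier. The end lies 9.2 kcal/mol above the start, and that leaves a barrier of 12.7 kcal/mol for the way back. On the barrier the forecaster gave 18.0 kcal/mol, which is 3.9 kcal/mol too low. On the end minus the start the forecaster gave 9.0 kcal/mol, which is 0.2 kcal/mol too low. The potential stands in for ωB97M-V/def2-TZVPD.

Next, the bonds at the moving part. At the transition state C6-N1 reads 1.43 Å; it is 1.36 Å in the form it leaves and 1.36 Å in the form it reaches. The guess for the axis at the transition state, 1.44 Å, came out 0.01 Å too long. C6-O5 passes from 1.24 Å through 1.23 Å at the transition state to 1.24 Å. C6-C3 is 1.46 Å in the form it leaves, 1.43 Å at the transition state and 1.46 Å in the form it reaches. The total of the bond angles around N1 moves from 360° through about 345° at the saddle point to 354°.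

Then the torsions, read from O5. The torsion O5-C6-N1-H1 goes from about 180° through 73° in the transition state to about 5°. In the form it leaves the torsion angle O5-C6-N1-C4 is about 0°, at the saddle point -66°, in the form it reaches about -150°. At the saddle point both groups on N1 lean toward O5, one on each face of the carbonyl plane. The group joined through C4-N1 turns as well. Last, the contact from H1 across to the ring ketone. The contact H1···O7 is 2.0 Å in the form it leaves, 3.5 Å in the transition state and 4.2 Å in the form it reaches. Just one of the two ways over the top was calculated.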